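The forecaster thought first of the two structures and of what joins them. As drawn, the step is `C/[N:4]=[C:9](C)/[CH:1]=[C:5](/C)[O:2][C:6](=O)c1cccnc1>>C[N:4](/[C:9](C)=[CH:1]\[C:5](C)=[O:2])[C:6](=O)c1cccnc1`. As drawn, from left to right, this step is a 1,5-shift of an acyl group from oxygen to nitrogen. The drawing fixes which bonds change. C6 carries the carbonyl oxygen and the pyridine ring, and it is bonded to O2 on the left and to N4 on the right. N4-C6 forms and O2-C6 breaks. In the same step N4-C9 drops to a single bond, C9-C1 rises to a double bond, C1-C5 drops to a single bond and C5-O2 rises to a double bond.

The forecaster reasoned that the lone pair on N4 would attack C6 while O2 departed. It reasoned that the double bonds of the chain would shift in the same event, with no tetrahedral intermediate on the way. The forecaster judged the cyclic array of atoms to be comfortable. Would that make the climb easy? The forecaster argued that a migration with no catalyst to shuttle the charge should get no help with the barrier. The methyl groups on C9 and C5 were thought to add only a slight cost. The pyridine ring was expected to help the attack at C6 and leave the picture unchanged. And the driving force? The forecaster judged it to be large. It thought the product would pair a ketone with an acylated nitrogen in one conjugated array. The forecaster concluded that the transition state would be early. That should leave the bond to nitrogen still rather long and the bond to oxygen only moderately stretched. The forecaster guessed a figure for the barrier and one for each of these two lengths.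

Three things now have to be known: does a saddle point link the two ends, where do the two bonds stand there, and how high is it? The calculation supplies a transition state with a single imaginary frequency of 269i cm-1. Of the stretching of the two forming and breaking bonds in the imaginary mode, N4-C6 makes up 88%.

What are the lengths? For the forming bond the path offers N4-C6 measuring 1.42 Å at the product end of the path and N4-C6 measuring 1.87 Å at the transition state. The forecast of 2.02 Å for N4-C6 is 0.15 Å longer than the calculated value and counts as a hit. The breaking bond starts from O2-C6 measuring 1.37 Å at the reactant end of the path and reaches O2-C6 measuring 1.50 Å at the transition state. At the oxygen side, the forecast of 1.88 Å for O2-C6 is 0.38 Å longer than the calculated value.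

Now the bond orders. The charges are IAO charges and the bond orders are of Wiberg's kind, in the IAO basis, at B3LYP-D3(BJ)/def2-SVP. The calculation assigns a bond order of 0.44 for N4-C6 at the transition state and a bond order of 0.75 for O2-C6. In the nitrogen part of the chain sit a bond order of 1.62 for N4-C9 and a bond order of 1.19 for C9-C1. The oxygen part has a bond order of 1.56 for C1-C5 and a bond order of 1.18 for C5-O2. Charges come next. The path has N4 with a charge of -0.30 e at the reactant end of the path and N4 with a charge of -0.20 e at the transition state. For the acyl carbon it has C6 with a charge of 0.53 e at the reactant end of the path and C6 with a charge of 0.50 e at the transition state. The departing oxygen shows O2 with a charge of -0.33 e at the reactant end of the path and O2 with a charge of -0.35 e at the transition state. Now the progress of the two bonds. N4-C6 has made 40% of its change in bond order, and O2-C6 has made 25% of its change in bond order. On average the two forming and breaking bonds stand at 32% of their change in bond order. The blind forecast that the transition state would be early holds: this is an early transition state.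

What remains is the energy. Barriers are counted from the reactant at its lowest located minimum; unless something else is named they are given in electronic energy, in the gas phase, at ωB97M-V/def2-TZVP//B3LYP-D3(BJ)/def2-SVP. The two ends of the step are joined by a reaction energy in electronic energy between the separate, relaxed molecules of the two sides at ωB97M-V/def2-TZVP//B3LYP-D3(BJ)/def2-SVP in the gas phase that comes to -8.5 kcal/mol. And the height of the climb? On the geometries optimised at B3LYP-D3(BJ)/def2-SVP, the saddle point's and those of the minima on both sides, the barrier in electronic energy above the reactant at its lowest located minimum in the gas phase comes to 5.6 kcal/mol at B3LYP-D3(BJ)/def2-SVP, 5.9 kcal/mol at ωB97X-D/6-311+G(d,p), 5.6 kcal/mol at ωB97X-D/def2-SVP, 6.7 kcal/mol at ωB97X-D/def2-TZVP and 6.7 kcal/mol at ωB97M-V/def2-TZVP. The blind forecast of 28.0 kcal/mol for the barrier in electronic energy above the reactant at its lowest located minimum at ωB97M-V/def2-TZVP//B3LYP-D3(BJ)/def2-SVP in the gas phase lies 21.3 kcal/mol over the calculated value.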